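A: Here is what the forecaster saw: `C([C@@H]([N:5]([C@H]1CCOc2c1ccc(c2)OCc1ccccc1F)CCC[CH2:2][Br:8])C)(N)=O>>C1C[N+:5]([CH2:2]C1)([C@@H]1c2c(OCC1)cc(cc2)OCc1ccccc1F)[C@@H](C)C(N)=O.[Br-:8]`. Its first thought was that the lone pair of N5 should attack C2 directly opposite the bromide. As drawn, the step is a ring closure in which an amine drives out bromide from its own chain.

B: What would make that hard, and what would make it easy?

A: The forecaster reasoned that a neutral molecule would have to create separated charge here, with nothing around to stabilise it. It thought the four-carbon chain would make the closure easy, and bromide should be a good leaving group.

B: And on the other side of the ledger?

A: The forecaster judged that the two branched carbons on N5 would shield the nitrogen. It argued that the amide group would draw electron density away and make the nitrogen a poorer nucleophile.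

B: Was any relief expected?

A: The forecaster expected some, from a contact between an amide hydrogen and the departing bromide. The nearby polarisable aryl ring should also help with the growing charge.

B: What geometry did it picture for the transition state?

A: The forecaster reasoned that much of the electron pair would have to transfer before bromide could go. It expected C2-Br8 to be strongly stretched. It expected N5-C2 to be well developed, though clearly longer than the final bond. Ring constraints might keep that distance slightly longer.

B: What stands behind the numbers?

A: Both energies and geometries were computed with OrbMol v2, a neural network potential. Counting starts at the reactant-side minimum, with gas-phase electronic energy, save where noted.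

B: How high is the climb, then?

A: This step has a 28.8 kcal/mol barrier. The blind forecast of 25.0 kcal/mol for the barrier lay 3.8 kcal/mol too low. For the overall step, the computation finds a reaction energy of 6.3 kcal/mol, between the two end minima, the products staying together as an ion pair. The path was traced from one starting conformer.

B: What about bond orders at the saddle point?

A: Wiberg bond orders stem from GFN2-xTB. The saddle point carries a bond order of 0.35 for N5-C2 at the transition state, beside a bond order of 0.51 for C2-Br8.

B: And C2-Br8 as a length?

A: The reactant has C2-Br8 at 1.95 Å at the start of the path. The saddle point shows a C2-Br8 distance of 2.55 Å at the saddle point. The forecast of 2.52 Å for C2-Br8 proved 0.03 Å too short.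

B: And N5-C2?

A: The product has an N5-C2 length of 1.53 Å at the path's end. The saddle point shows an N5-C2 length of 2.02 Å at the transition state. The forecast of 2.02 Å for N5-C2 came out right to the printed digit. The potential was fitted to ωB97M-V/def2-TZVPD. The uphill reaction energy belongs to the gas phase. A polar solvent stabilises the ammonium and bromide ions, and there such a ring closure runs downhill.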